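Before any number is quoted, what do the drawn structures show? The diene `CS(=O)(=O)[C:9]([CH:5]=[CH2:8])=[CH2:2]` carries a methylsulfonyl group on C9, an inner carbon of the four-carbon chain; its ends C2 and C8 are plain methylene groups. The alkene partner `O=C/[CH:1]=[CH:4]/Cl` has the aldehyde group on C1 and the chlorine on C4, on opposite sides of the double bond. In the product `CS(=O)(=O)[C:9]1=[CH:5][CH2:8][C@H:4](Cl)[C@@H:1](C=O)[CH2:2]1` two new bonds close a six-membered ring. C8-C4 forms, which puts the chlorine-bearing carbon next to C8. C2-C1 forms, which puts the aldehyde-bearing carbon next to C2. C8-C5, C9-C2 and C4-C1 each drop to a single bond, and C5-C9 rises to a double bond that keeps the sulfonyl group on it. At the saddle point the reacting atoms form a ring of six atoms, endo, with the diene s-cis.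

How high does that saddle point lie? The question cannot be answered until something else is known: which kind of energy, counted from where, on which geometry, in which medium? A convention has to be fixed, and here what follows is electronic energy at ωB97M-V/def2-TZVP on geometries from B3LYP-D3(BJ)/def2-SVP in the gas phase wherever nothing else is named, with each barrier counted from the separated molecules. Under that convention the climb comes out as a barrier in electronic energy above the separated molecules at ωB97M-V/def2-TZVP//B3LYP-D3(BJ)/def2-SVP in the gas phase that comes to 15.4 kcal/mol.

Is that the only number this saddle point can carry? The geometries can be kept and the energy evaluated again by other methods. Set side by side, the barrier in electronic energy above the separated molecules in the gas phase, always with the saddle point and the minima on both sides as optimised at B3LYP-D3(BJ)/def2-SVP, comes to 7.9 kcal/mol at B3LYP-D3(BJ)/def2-SVP, 10.8 kcal/mol at M06-2X/6-31G(d), 10.6 kcal/mol at PBE0-D3(BJ)/def2-TZVP, 17.6 kcal/mol at ωB97X-D/def2-TZVP and 15.4 kcal/mol at ωB97M-V/def2-TZVP.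

What separates each of these from the value that belongs to the geometry itself? For one of them, going from B3LYP-D3(BJ)/def2-SVP to M06-2X/6-31G(d)//B3LYP-D3(BJ)/def2-SVP, in electronic energy in the gas phase, raises the barrier, counted from the separated molecules, by 2.9 kcal/mol. For the next, going from B3LYP-D3(BJ)/def2-SVP to PBE0-D3(BJ)/def2-TZVP//B3LYP-D3(BJ)/def2-SVP, in electronic energy in the gas phase, raises the barrier, counted from the separated molecules, by 2.6 kcal/mol. For the third, going from B3LYP-D3(BJ)/def2-SVP to ωB97X-D/def2-TZVP//B3LYP-D3(BJ)/def2-SVP, in electronic energy in the gas phase, raises the barrier, counted from the separated molecules, by 9.7 kcal/mol.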